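`CC(=O)[N-:1][N+:9](C)=[CH2:4].N#C[CH:8]=[CH2:3]`

Two bonds have to be made: C4-C8 forms and N1-C3 forms. No bond breaks outright. The partners are `CC(=O)[N-:1][N+:9](C)=[CH2:4]` and `N#C[CH:8]=[CH2:3]`. In the former, N1 carries the formal negative charge and an acetyl group, N9 carries the positive charge and a methyl group, and C4 is the methylene end. In the latter, C8 bears the cyano group and C3 is the unsubstituted end. As drawn, C4-N9 drops to a single bond and C8-C3 drops to a single bond. The product `CC(=O)[N:1]1[N:9](C)[CH2:4][C@@H:8](C#N)[CH2:3]1` holds a five-membered ring made of N1, N9, C4, C8 and C3. The saddle point located for this step has the endo shape.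

What has to be fixed before any energy means something? The convention: the level is B3LYP-D3(BJ)/def2-SVP in the gas phase and the energies are given in electronic energy, unless something else is named; a barrier is counted from the separated molecules. All structures were optimised at that level, and every other level named below is a single point on them.

How high is the climb at the level of the geometries? The answer is a barrier in electronic energy above the separated molecules at B3LYP-D3(BJ)/def2-SVP in the gas phase that comes to 0.8 kcal/mol. And what is released on ring closure? There the calculation finds a reaction energy of -45.8 kcal/mol in electronic energy between the separate, relaxed molecules of the two sides at B3LYP-D3(BJ)/def2-SVP in the gas phase.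

A sceptic now asks how the same quantities come out elsewhere. Take the levels one by one. The first single points yield a barrier in electronic energy above the separated molecules at M06-2X/6-311+G(d,p)//B3LYP-D3(BJ)/def2-SVP in the gas phase that comes to 3.9 kcal/mol. Against the starting level, going from B3LYP-D3(BJ)/def2-SVP to M06-2X/6-311+G(d,p)//B3LYP-D3(BJ)/def2-SVP, in electronic energy in the gas phase, raises the barrier, counted from the separated molecules, by 3.1 kcal/mol. For the two sides of the reaction, the same single points give a reaction energy of -48.7 kcal/mol in electronic energy between the separate, relaxed molecules of the two sides at M06-2X/6-311+G(d,p)//B3LYP-D3(BJ)/def2-SVP in the gas phase.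

What does the next level say? It returns a barrier in electronic energy above the separated molecules at ωB97M-V/def2-TZVP//B3LYP-D3(BJ)/def2-SVP in the gas phase that comes to 5.9 kcal/mol. As for the difference, going from B3LYP-D3(BJ)/def2-SVP to ωB97M-V/def2-TZVP//B3LYP-D3(BJ)/def2-SVP, in electronic energy in the gas phase, raises the barrier, counted from the separated molecules, by 5.2 kcal/mol. Beside it stands a reaction energy of -48.4 kcal/mol in electronic energy between the separate, relaxed molecules of the two sides at ωB97M-V/def2-TZVP//B3LYP-D3(BJ)/def2-SVP in the gas phase.

One level remains to be asked. For the reaction as a whole it has a reaction energy of -47.6 kcal/mol in electronic energy between the separate, relaxed molecules of the two sides at ωB97X-D/def2-TZVP//B3LYP-D3(BJ)/def2-SVP in the gas phase. For the saddle point it has a barrier in electronic energy above the separated molecules at ωB97X-D/def2-TZVP//B3LYP-D3(BJ)/def2-SVP in the gas phase that comes to 6.6 kcal/mol. Set against the level of the geometries, going from B3LYP-D3(BJ)/def2-SVP to ωB97X-D/def2-TZVP//B3LYP-D3(BJ)/def2-SVP, in electronic energy in the gas phase, raises the barrier, counted from the separated molecules, by 5.8 kcal/mol.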